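Look at `[H]/[N:4]=[C:8](\C)[C:3](C)([C:1]#C)[OH:7]` and read off what sits where. C3 carries a methyl group, the hydroxyl group O7-H7 and the ethynyl group through C1. Its neighbour C8 carries a methyl group and is doubly bonded to N4, which bears one hydrogen. Now look at the product, `C#[C:1][C:8](C)([NH2:4])[C:3](C)=[O:7]`. What has moved? The ethynyl group: C3-C1 breaks and C8-C1 forms. The hydrogen moves too: O7-H7 breaks and N4-H7 forms. C3-O7 rises to a double bond, and C8-N4 drops to a single bond. At the transition state the reacting atoms form a ring of six atoms.

How high is the barrier, and what does it mean in time? A word on conventions: what follows is free energy (low modes after Grimme, 1 M) at ωB97M-V/def2-TZVP on geometries from B3LYP-D3(BJ)/def2-SVP in the gas phase wherever nothing else is named, with each barrier counted from the minimum at the reactant end of the path. For this shift of the ethynyl group and the hydrogen the calculation finds a barrier in free energy (low modes after Grimme, 1 M) above the minimum at the reactant end of the path at ωB97M-V/def2-TZVP//B3LYP-D3(BJ)/def2-SVP in the gas phase that comes to 38.3 kcal/mol.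

What is a rate constant here? It is what transition state theory gives for a free-energy barrier at one temperature, for the gas phase. And a half-life? It is the time after which half of the starting molecules are left at that rate constant. Transition state theory turns the barrier into an Eyring rate constant of 4.5 x 10^-9 s-1 at 393 K (120 °C), from the free energy (low modes after Grimme, 1 M) barrier carried to that temperature. That rate constant yields a half-life of 4.9 y at 393 K (120 °C), from the free energy (low modes after Grimme, 1 M) barrier carried to that temperature. You count such a time in years. How firmly can you lean on these two numbers? None of these times is sharper than the barrier behind it, and a barrier at this level may be off by 3 to 5 kcal/mol, which at room temperature is a factor of about 160 to 4,600 in rate.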